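Which bonds change when this alkyne and this borane react, and what does the barrier of the step come to in two kinds of calculation? Each carbon of `C#C` bears one hydrogen beside the triple bond, and the boron of `CCOBOCC` bears two ethoxy groups, each through its oxygen, and one hydrogen. As drawn, the reaction is `[CH:5]#[CH:2].CCO[BH:4]OCC>>CCO[B:4](OCC)[CH:5]=[CH2:2]`. As drawn, from left to right, this step is a hydroboration of an alkyne by a free monomeric borane, boron and hydrogen adding to one side over four centres. C5 and C2 are equivalent as drawn. On the borane, B4 carries H4, the hydrogen that transfers. C5-B4 forms and C2-H4 forms, while B4-H4 breaks. The product `[CH2:2]=[CH:5][B:4](OCC)OCC` has C5 bearing boron and one hydrogen, C2 bearing two hydrogens, and a double bond between them. The geometries come from B3LYP-D3(BJ)/def2-SVP; the barriers, electronic energies in the gas phase, count from the separated molecules. +5.4 kcal/mol: by so much this step's barrier moves from B3LYP-D3(BJ)/def2-SVP, 33.2 kcal/mol, to B3LYP-D3(BJ)/def2-TZVP, 38.6 kcal/mol. In its class, 67 steps computed alike, the same change comes to +4.1 kcal/mol in the median and to between +3.5 kcal/mol and +5.6 kcal/mol in eight of ten: this step lies inside that span. For a next step computed alike expect the barrier at B3LYP-D3(BJ)/def2-TZVP within 1.5 kcal/mol of its barrier at B3LYP-D3(BJ)/def2-SVP plus the class's median: it held in eight of ten or more of these steps. For this step the sum of 33.2 kcal/mol and the median is 37.3 kcal/mol; the barrier at B3LYP-D3(BJ)/def2-TZVP is 38.6 kcal/mol, 1.3 kcal/mol away, within the allowance; without the median the distance is 5.4 kcal/mol. This step is one of the 67 steps counted.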